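The step drawn as `C(c1cc(C(c2c(OC[CH:9]=[CH2:8])[c:3]c(c(Cl)c2)F)=O)[nH]n1)#N>>Clc1cc(c2[c:3](c1F)[CH2:8][CH:9]CO2)C(c1[nH]nc(c1)C#N)=O` asks for one new bond, C8-C3, and breaks none. C8-C9, the double bond of the allyl group, becomes single. The drawing shows a six-membered ring closure by an aryl radical onto an allyl group.

What sits around the reacting atoms? C3 is the ring carbon with an open valence in the reactant as drawn, and its neighbours are the carbon bearing fluorine and the carbon bearing the ether oxygen. C8 is the terminal methylene of the allyl group. C9 is the carbon beside it, and in the product as drawn C9 carries the open valence. What part do the fluorine and the ether oxygen play at C3? The drawing cannot say, and that question stays open here.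

What has to be known is more basic. How far apart do C8 and C3 stand at the transition state? The optimised structures show C8-C3 of length 2.36 Å at the saddle point and a C8-C3 distance of 1.51 Å in the path's last minimum. And what of the double bond: has it stretched at that saddle point? The allyl carbons show a C8-C9 separation of 1.32 Å at the path's start and a C8-C9 distance of 1.34 Å at the saddle point. Next comes a C8-C9 distance of 1.48 Å in the path's last minimum.

Geometry alone gives no height, so the energy needs its own answer. A neural network potential named OrbMol v2 produced both geometries and energies. For the energies, the zero is the minimum on the reactant side, in gas-phase free energy (298 K, 1 atm, low modes after Grimme). How much does the transition state cost? Reaching it takes a C8-C3 distance of 2.36 Å at the saddle as its geometry and a 3.8 kcal/mol barrier. And where does the step finish? The calculation closes it with a reaction energy that comes to -41.9 kcal/mol from one end of the path to the other. The path started from one starting conformer. The potential was built to copy ωB97M-V with def2-TZVPD.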